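Let's start with what you can read off the drawing, the groups on and next to the atoms that react: `C/[CH:4]=[N:7]\[CH:1]=[C:8](/C)C(N)O>>C/[CH:4]=[N+:7]1\[CH-:1][C@:8]1(C)[C@H](N)O`. A carbon-nitrogen bond forms and a carbon-carbon double bond becomes a single bond: this step and the other members of its class, steps that start from one molecule, taken from a public data set and computed anew, share this pattern of bonds. The sorting looks at the changing bonds and at which of them share an atom, at nothing beyond in the molecule; the members hold up to 10 non-hydrogen atoms.

What is this molecule, then? It is an open chain with N7 between two double bonds: C4 is doubly bonded to N7, and N7 is singly bonded to C1, which is doubly bonded to C8. C4 carries a methyl group and one hydrogen, and C1 carries one hydrogen. What sits on C8? You find a methyl group and a side carbon that bears an amino group, a hydroxyl group and one hydrogen. The reactant has no formal charges.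

Which bonds change as drawn? A new bond joins N7 to C8: C8-N7 forms, and C8-C1 drops to a single bond. What is new in the product? You now have a three-membered ring of N7, C1 and C8. N7 bears a formal positive charge, and C1, with its one hydrogen, bears a formal negative charge. C8 has four single bonds, to N7, C1, its methyl group and the side carbon, and the drawing gives both C8 and the side carbon a defined configuration.

On geometries from B3LYP-D3(BJ)/def2-SVP throughout: electronic energies in the gas phase, with barriers from the minimum at the reactant end of the path. 65.0 kcal/mol at B3LYP/def2-SVP, 64.5 kcal/mol at B3LYP-D3(BJ)/def2-SVP: this step's barrier moves by -0.5 kcal/mol between the two. Among the 96 steps of its class computed alike the median move is -0.4 kcal/mol; between -1.3 kcal/mol and +0.4 kcal/mol lie eight of ten: this step lies inside that span. In the median the class hardly moves, by -0.4 kcal/mol: what matters is the allowance; for a next step computed alike expect the barrier at B3LYP-D3(BJ)/def2-SVP within 0.9 kcal/mol of its barrier at B3LYP/def2-SVP plus the class's median: it held in eight of ten or more of these steps. If nothing is added, this step's barrier at B3LYP/def2-SVP is 0.5 kcal/mol off the one at B3LYP-D3(BJ)/def2-SVP; once the median is added the distance is 0.1 kcal/mol (the sum: 64.6 kcal/mol): within the allowance. This step is itself among the 96 steps counted.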